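The question is what the step `[H]/N=[CH:5]\[CH2:6][C:4](C(O)O)=[O:1]>>[H]/N=[CH:5]\[O:1][C:4](C(O)O)=[CH2:6]` does to its bonds and how high its barrier stands. C5-O1 has to form and C5-C6 has to break. What is called its class here: steps of two public data sets, computed anew, whose bonds form, break and change in order between the same elements and in the same pattern as this one's. The reactant is a ketone with an imine at the far end of a methylene link. C4 is the ketone carbon: it is doubly bonded to O1, singly bonded to C6, and singly bonded to a carbon that bears two hydroxyl groups and one hydrogen. C6 is the methylene carbon, bonded to C4 and to C5 and carrying two hydrogens. C5 is the imine carbon: it bears one hydrogen, is doubly bonded to a nitrogen that carries one hydrogen, and is singly bonded to C6. O1 has no bond to C5 in the reactant, and C5-O1 is the new bond. C5-C6 is the single bond that joins the imine carbon to the methylene carbon, and it is lost. In the same step C4-O1 drops to a single bond and C4-C6 rises to a double bond. Every hydrogen stays on the atom that carries it in the reactant, and the carbon with the two hydroxyl groups stays on C4. At the saddle point the reacting atoms C4, C5, C6 and O1 form a ring of four atoms. The product has O1 as a bridge between C4 and C5. C6 is now a terminal methylene group doubly bonded to C4, and C5 bears O1 in place of C6 while it keeps its hydrogen and its double bond to nitrogen. Electronic energies in the gas phase, barriers from the minimum at the reactant end of the path; both levels on geometries from B3LYP-D3(BJ)/def2-SVP. 68.9 kcal/mol at M06-2X/def2-TZVP, 68.5 kcal/mol at ωB97M-V/def2-TZVP: this step's barrier moves by -0.4 kcal/mol between the two. The class's own record, 241 steps computed alike: a median move of -0.4 kcal/mol, eight of ten from -1.3 kcal/mol to +0.7 kcal/mol: this step lies inside that span. The class's median move, -0.4 kcal/mol, is small: what counts on a next step of this class computed alike is the allowance: the barrier at M06-2X/def2-TZVP with the median added came within 1.1 kcal/mol of the barrier at ωB97M-V/def2-TZVP in eight of ten or more of these steps. For this step the sum is 68.5 kcal/mol and the barrier at ωB97M-V/def2-TZVP 68.5 kcal/mol: 0.0 kcal/mol apart, within the allowance; with nothing added the two barriers lie 0.4 kcal/mol apart; this step is one of the 241 steps counted.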